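The bonds to make and break can be read from the labels of the reaction as drawn, `COc1ccccc1[S:2]C.C[C:1](=[O:7])[O:9][OH:5]>>COc1ccccc1[S@:2](C)=[O:5].C[C:1]([OH:7])=[O:9]`. As drawn, from left to right, this step is an oxidation of a sulfide or thiophene at sulfur by a peracid. S2-O5 has to be made and O5-O9 broken, and H5-O7 has to be made and O5-H5 broken. That is two bonds forming and two bonds breaking in the one step.

The sulfide `COc1ccccc1[S:2]C` brings the sulfur, S2. As drawn, S2 carries two carbon groups: a methyl group and a benzene ring. On that ring, the carbon next to the one bearing S2 carries a methoxy group. S2 bears no oxygen at the start.

The partner, peracetic acid `C[C:1](=[O:7])[O:9][OH:5]`, brings all the other reacting atoms. Its carbon C1 carries a methyl group, a double bond to O7 and a single bond to O9. O9 is joined to O5, and O5 carries the hydrogen H5. Read along the peracid, the reacting atoms run O7, C1, O9, O5, H5, and S2 comes in at O5.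

Now follow O5 through the step. It starts out bonded to O9 and to H5, and it ends up on S2 alone. The product `COc1ccccc1[S@:2](C)=[O:5]` is a sulfoxide: S2 keeps its methyl group and its ring and now carries O5 as well, drawn with a double bond and with a defined configuration at sulfur.

H5 ends up on O7, where the new H5-O7 bond makes O7 a hydroxyl oxygen. C1-O7 drops to a single bond, and O9-C1 rises to a double bond. The product `C[C:1]([OH:7])=[O:9]` is acetic acid, and C1 still carries its methyl group. The two oxygens on C1 have swapped roles: the carbonyl oxygen of the peracid now bears the hydrogen, and the oxygen once joined to O5 is now the carbonyl oxygen. The methoxy group, the benzene ring and the methyl group on S2 are the same on both sides of the arrow.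

Counted from the complex of the two partners, the energies are electronic, at B3LYP-D3(BJ)/def2-SVP in the gas phase; how far a bond has come is measured by the share made of its change in Wiberg bond order from end to end of the path. 15.7 kcal/mol is the barrier, -35.4 kcal/mol the reaction energy. The saddle point in numbers: S2-O5 2.12 Å (bond order 0.45), H5-O7 1.72 Å (bond order 0.12), O5-H5 1.00 Å (bond order 0.74) and O5-O9 1.86 Å (bond order 0.47). At the saddle point the four forming and breaking bonds have come 29% of their way on the mean; its class, 74 steps computed alike, has a median of 26%, with eight of ten from 22% to 32%: this step lies inside that span. Up to a reaction energy of -41.7 kcal/mol, their median, these steps make up the more downhill half, with saddle points at a median of 24%; the other half at 28%: in this class the bonds have come less far at the saddle points of the more downhill steps; this step is of the less downhill half. Three classes, computed alike and ordered by their median reaction energies, each with that median and, behind it, the median of how far the bonds have come at its saddle points: this step's own class, 74 steps: -41.7 kcal/mol, 26%; 32 steps of the kind a Diels-Alder reaction of a 2-pyrone with an alkene: -13.6 kcal/mol, 40%; 383 steps of the kind an azide-tetrazole ring closure: +0.9 kcal/mol, 36%. Eight of ten or more of the steps of this step's class keep within 6 points of its median; allow for as much on a next step of the class; less far the more downhill that next step is. A basis as small as def2-SVP describes oxidised sulfur poorly. For steps of this kind the more reliable ωB97M-V/def2-TZVP puts the reaction energy about 10 kcal/mol lower than B3LYP-D3(BJ)/def2-SVP does, which would make it about -45 kcal/mol for this step. At ωB97M-V/def2-TZVP the median reaction energy for this step's class would be about -52 kcal/mol in place of -41.7 kcal/mol. At ωB97M-V/def2-TZVP the median reaction energy for the Diels-Alder reaction of a 2-pyrone with an alkene would be about -21 kcal/mol in place of -13.6 kcal/mol. At ωB97M-V/def2-TZVP the median reaction energy for the azide-tetrazole ring closure would be about -5 kcal/mol in place of +0.9 kcal/mol, so over half of the steps counted for it are downhill, not uphill.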